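`c1cncc(-[n:6]2[n:9][cH:3][n:4][n:8]2)c1>>c1cncc([N-:6][N+:9]#[CH:3])c1.[N:4]#[N:8]`

`C[n:6]1[n:9][cH:3][n:4][n:8]1>>C[N-:6][N+:9]#[CH:3].[N:4]#[N:8]`

Each of the two reactions drawn here, read from left to right, is a loss of dinitrogen from a 2-substituted tetrazole to a nitrile imine.

The 3-pyridyl member and the methyl member share one ring: five-membered, with four nitrogen atoms and one carbon atom. Going round it, N6 is bonded to N9, N9 to C3, C3 to N4, N4 to N8, and N8 back to N6; C3 carries the single ring hydrogen. In both members C3-N4 and N6-N8 break, so the ring opens at two places and the pair N4 and N8 leaves as dinitrogen, its two atoms joined by a triple bond. The chain that remains runs from C3 through N9 to N6. In this chain C3-N9 is drawn as a triple bond, with a positive formal charge on N9 and a negative one on N6. The one group that differs stands directly on N6, an atom that loses a bond. The 3-pyridyl member has a pyridine ring there, attached through a ring carbon separated from the ring nitrogen by one carbon atom; the methyl member has a methyl group. Each reaction gives dinitrogen and an open-chain nitrile imine, with the hydrogen still on C3 and the varied group still on N6.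

Gaps of 1.0 kcal/mol or less are left uncalled; the level B3LYP-D3(BJ)/def2-SVP and the gas phase apply to every barrier here; the two barriers have the same kind of zero: the reactant at its lowest located minimum; both kinds of energy rest on the geometries computed at B3LYP-D3(BJ)/def2-SVP, and the harmonic frequencies are computed there too; 298.15 K and 1 atm, ideal gas, are the conditions of the free energies.

The 3-pyridyl member comes to a barrier of 39.2 kcal/mol in electronic energy, the methyl member to one of 45.8 kcal/mol, a gap of 6.6 kcal/mol with the 3-pyridyl member as the lower.

In free energy the barrier is 34.2 kcal/mol for the 3-pyridyl member and 40.9 kcal/mol for the methyl member: the two lie 6.7 kcal/mol apart, and the 3-pyridyl member has the lower barrier.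

The change from electronic energy to free energy moves the 3-pyridyl member's barrier by -5.0 kcal/mol and the methyl member's by -4.9 kcal/mol; with its sign, as the methyl member's barrier less the 3-pyridyl member's, the gap reads +6.6 kcal/mol and then +6.7 kcal/mol: a move of 0.1 kcal/mol.

Across 46 counted pairs of 46 reactions in this class, barriers move by 4.7 kcal/mol in the median, gaps by 0.2 kcal/mol, each taken without its sign; in eight of ten pairs the gap moves by 0.6 kcal/mol at most; of the 30 pairs whose gap is called in electronic energy, the order in free energy is the same in 25, the reverse in none and too close to call in 5; this pair is among those counted.

When a further pair of the class is taken up, the gap in electronic energy stands for the gap in free energy, give or take 0.6 kcal/mol in eight cases of ten; a barrier by itself moves by 4.7 kcal/mol in the median, at least twice as far as a gap (0.2 kcal/mol); these numbers leave aside how near the harmonic treatment comes to the truth.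

For this pair the gap's move is 0.1 kcal/mol: within the 0.6 kcal/mol that covers eight cases of ten; and the order stands: the lower barrier is the 3-pyridyl member's in electronic energy and in free energy.

How often such an estimate holds was counted on some computed cases of the class; for further cases it may hold less often.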